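`C[S:3]C.COc1ccc([C:1](=[O:7])[O:9][OH:4])cc1`

Look at the two molecules before you think about any energy. What sits on S3? Two methyl groups and nothing else. What sits next to O4? On one side H4, on the other O9, and O9 is bonded to C1, which carries O7 as its carbonyl oxygen. C1 stands on a benzene ring with a methoxy group across from it. Here is the step as drawn: `C[S:3]C.COc1ccc([C:1](=[O:7])[O:9][OH:4])cc1>>C[S:3](C)=[O:4].COc1ccc([C:1]([OH:7])=[O:9])cc1`.

As drawn, from left to right, this step is an oxidation of a sulfide or thiophene at sulfur by a peracid.

Which bonds must change? S3-O4 forms and H4-O7 forms, while O4-H4 breaks and O4-O9 breaks. In the drawing, C1-O7 drops to a single bond and O9-C1 rises to a double bond.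

The saddle point and the minima on both sides were optimised at B3LYP-D3(BJ)/def2-SVP, and every other level you meet here is a single point on those geometries. So what is open? How high is the barrier at each level, and how far apart do the numbers stand?

First, the convention: unless something else is named, an energy here is an electronic energy at B3LYP-D3(BJ)/def2-SVP in the gas phase, and a barrier is counted from the separated molecules. The optimisation itself supplies a barrier in electronic energy above the separated molecules at B3LYP-D3(BJ)/def2-SVP in the gas phase that comes to 4.8 kcal/mol. Now take the first single point, where the calculation arrives at a barrier in electronic energy above the separated molecules at M06-2X/6-31G(d)//B3LYP-D3(BJ)/def2-SVP in the gas phase that comes to 18.0 kcal/mol. The second single point yields a barrier in electronic energy above the separated molecules at ωB97M-V/def2-TZVP//B3LYP-D3(BJ)/def2-SVP in the gas phase that comes to 14.5 kcal/mol.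

Now leave the saddle point and look at the two ends of the step. What separates the two sides of the equation? You begin with a reaction energy in electronic energy between the separate, relaxed molecules of the two sides at B3LYP-D3(BJ)/def2-SVP in the gas phase that comes to -30.1 kcal/mol. Beside it stands a reaction energy in electronic energy between the separate, relaxed molecules of the two sides at M06-2X/6-31G(d)//B3LYP-D3(BJ)/def2-SVP in the gas phase that comes to -30.2 kcal/mol. The third entry is a reaction energy in electronic energy between the separate, relaxed molecules of the two sides at ωB97M-V/def2-TZVP//B3LYP-D3(BJ)/def2-SVP in the gas phase that comes to -44.8 kcal/mol.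

Back to the barriers, and how far does each single point stand from the geometry's own level? Take them in the same order. In electronic energy in the gas phase, the change from B3LYP-D3(BJ)/def2-SVP to M06-2X/6-31G(d)//B3LYP-D3(BJ)/def2-SVP raises the barrier, counted from the separated molecules, by 13.2 kcal/mol. For the second single point, in electronic energy in the gas phase, the change from B3LYP-D3(BJ)/def2-SVP to ωB97M-V/def2-TZVP//B3LYP-D3(BJ)/def2-SVP raises the barrier, counted from the separated molecules, by 9.6 kcal/mol.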